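Notes to self on a four-centre fragmentation. What the forecaster could see: the two sets of structures, the list of bonds that change, and the method to be used. What it could not see: any energy, any length, any bond order from the calculation.

The step is `C[C@:7](N)([CH:5]=O)[CH2:1][CH:3]=O>>C[C:7](N)=[CH2:1].O=[CH:3][CH:5]=O`. The reactant `C[C@:7](N)([CH:5]=O)[CH2:1][CH:3]=O` carries a methyl group, an amino group and a formyl group on C7, plus a methylene C1 that holds the second aldehyde carbon C3. Reading the drawn structures: C7-C5 breaks, C1-C3 breaks, C5-C3 forms, and C7-C1 rises to a double bond. The products are `[CH2:1]=[C:7](C)N` and `O=[CH:3][CH:5]=O`. The four reacting atoms C7, C5, C3 and C1 make up a ring of four atoms at the transition state.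

Now the forecast. The forecaster reasoned that a thermal closed-shell crossing through four centres would be orbitally disfavoured, so the barrier should be high compared with a six-centre pericyclic process. It reasoned that the amino group on C7 could push electron density toward the developing double bond as the formyl group leaves. The forecaster pictured C5 with acyl-anion-like character and C7 with iminium-like character, and it thought that the aldehyde carbon C3 would welcome the approaching C5. The forecaster held that this push-pull polarization should bring the cost down relative to an unsubstituted hydrocarbon version, but that it could not remove the intrinsic cost of the four-centre crossing. On geometry, the forecaster assumed that handing a formyl group from one carbon to another inside such a ring would stretch both C5-C3 and C1-C3 well past their normal lengths. It expected C1-C3 to be slightly the longer of the two, since it thought the enamine side would already be developed. The forecaster expected comparable bond orders on both sides, so it guessed a transition state midway along the path.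

Next, what the calculation gives for the geometry. The saddle point shows C5-C3 at 1.89 Å and C7-C5 at 2.33 Å and C1-C3 at 1.56 Å at the transition state. For reference, the starting minimum has C1-C3 measuring 1.50 Å at the reactant end of the path, and the glyoxal side ends with C5-C3 measuring 1.52 Å at the product end of the path. A word on definitions: bond orders are Wiberg bond orders in the IAO basis and charges are IAO charges, at B3LYP-D3(BJ)/def2-SVP. With that in hand, C7-C5 has made 81% of its change in bond order at the transition state, and C5-C3 has made 54% of its change in bond order. For the third bond, C1-C3 has made 13% of its change in bond order. That leaves the bond orders of C5-C3 and C1-C3 further apart than the forecaster expected, with C1-C3 the higher. On the sequence, along the path C1-C3 lags behind C7-C5, and along the path C1-C3 lags behind C5-C3. Still, along the path the bonds change in one stage. The calculation also gives a synchronicity of 0.63 at the transition state, and on average the three forming and breaking bonds stand at 49% of their change in bond order at the transition state.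

The charges speak to the polarization question. The calculation puts C7 with a charge of 0.11 e at the reactant end of the path and then C7 with a charge of 0.23 e at the transition state. The migrating carbon goes from C5 with a charge of 0.24 e at the reactant end of the path to C5 with a charge of 0.14 e at the transition state.

Now the energies. Convention for these notes: what follows is electronic energy at ωB97M-V/def2-TZVP on geometries from B3LYP-D3(BJ)/def2-SVP in the gas phase wherever nothing else is named, with each barrier counted from the minimum at the reactant end of the path. The calculation gives a barrier of 57.7 kcal/mol in electronic energy above the minimum at the reactant end of the path at ωB97M-V/def2-TZVP//B3LYP-D3(BJ)/def2-SVP in the gas phase. Across the whole step it gives a reaction energy of 20.8 kcal/mol in electronic energy between the minima at the two ends of the path at ωB97M-V/def2-TZVP//B3LYP-D3(BJ)/def2-SVP in the gas phase.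

Verdicts, item by item. On the height of the climb: the blind forecast of 52.0 kcal/mol for the barrier in electronic energy above the minimum at the reactant end of the path at ωB97M-V/def2-TZVP//B3LYP-D3(BJ)/def2-SVP in the gas phase came out 5.7 kcal/mol too low. On where the saddle point sits: the blind forecast that the transition state would be central holds: this is a central transition state. On the new bond: the blind forecast of 2.00 Å for C5-C3 at the transition state came out 0.11 Å too long, which counts as a hit. On the bond from the methylene carbon to the aldehyde carbon: the forecast of 2.08 Å for C1-C3 came out 0.52 Å too long.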